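`C[C:2](C)=[CH:5]CC#N.C1CC1[C:3](=[O:4])[O:10][OH:7]>>C[C:2]1(C)[C@H:5](CC#N)[O:7]1.C1CC1[C:3]([OH:4])=[O:10]`

`C[C:2](C)=[CH:5]OC(F)(F)F.C1CC1[C:3](=[O:4])[O:10][OH:7]>>C[C:2]1(C)[C@H:5](OC(F)(F)F)[O:7]1.C1CC1[C:3]([OH:4])=[O:10]`

The two reactions shown share their class: either one, taken from left to right as drawn, is an epoxidation of an alkene by a peracid (the Prilezhaev reaction).

One group changes between the two structures: the group on C5 is cyanomethyl in the cyanomethyl member and trifluoromethoxy in the trifluoromethoxy member. Left-hand side, both reactions: two molecules. One is the alkene, double bond between C2 and C5, two methyl groups on C2, and on C5 one hydrogen plus the group. The other is the peracid: a cyclopropane ring on C3, C3 double-bonded to O4 and single-bonded to O10, then the chain O10, O7, H7. Right-hand side, both reactions: again two molecules, an epoxide, which is a three-membered ring with one oxygen, and a carboxylic acid. The epoxide ring is made of C2, C5 and O7. Bond changes, same for both: three bonds form, C2-O7, C5-O7 and H7-O4. Two break, O7-H7 and O7-O10. C2-C5 drops to a single bond, C3-O4 drops to a single bond, and O10-C3 rises to a double bond. Now the group itself. In the cyanomethyl member it is bound to C5 through its methylene carbon, with the cyano group on that carbon. In the trifluoromethoxy member it is bound to C5 through its oxygen, with the trifluoromethyl group on that oxygen. Position on each side: on the left the group sits on an alkene carbon, on the right on a ring carbon of the epoxide, and in both cases that carbon is C5, an atom whose bonds change.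

Reaction energies are ranked with their signs, the more negative being the lower, and not ranked at 1.0 kcal/mol or less apart; the reaction energies compared are electronic ones, from the single level B3LYP-D3(BJ)/def2-SVP; the structures of reactants and products were optimised once, in the gas phase, and both media use them; one definition serves both members: right-hand side less left-hand side, taken between the separate, relaxed molecules of the two sides.

The reaction energies in the gas phase are -51.6 kcal/mol (the cyanomethyl member) and -52.7 kcal/mol (the trifluoromethoxy member); the difference comes to 1.1 kcal/mol, and the lower value belongs to the trifluoromethoxy member.

The cyanomethyl member has a reaction energy of -52.8 kcal/mol in a conductor-like polarizable continuum model of toluene, the trifluoromethoxy member one of -54.2 kcal/mol: the trifluoromethoxy member is lower in reaction energy by 1.4 kcal/mol.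

The difference, the trifluoromethoxy member's reaction energy less the cyanomethyl member's, is what a formal exchange would cost or give: the trifluoromethoxy member's reaction forwards together with the cyanomethyl member's backwards.

Putting the conductor-like model of toluene in place of the gas phase shifts the cyanomethyl member's reaction energy by -1.2 kcal/mol and the trifluoromethoxy member's by -1.5 kcal/mol; the difference reads -1.1 kcal/mol in the gas phase and -1.4 kcal/mol in the conductor-like model of toluene and so changes by 0.3 kcal/mol.

In this class, where 570 pairs of 412 reactions are counted, this change of medium shifts a reaction energy by 1.5 kcal/mol and the difference within a pair by 0.2 kcal/mol, median sizes; in eight pairs out of ten the difference changes by at most 0.5 kcal/mol; of 314 pairs with a lower member in the gas phase, that member is still the lower in the conductor-like model of toluene in 302, the other one in none, and the call is too close in 12; this pair is part of that count.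

For a pair of the class that was not counted, estimate the difference in the conductor-like model of toluene by the one in the gas phase; eight times out of ten the two lie within 0.5 kcal/mol; the ranking is kept in 302 of 314 ranked pairs; for a single reaction energy the median shift is 1.5 kcal/mol, two times the difference's 0.2 kcal/mol or more; the counts compare one setting with the other and give no verdict on the continuum model.

The rule, applied to this pair, misses by 0.3 kcal/mol, within the 0.5 kcal/mol allowed; and the trifluoromethoxy member keeps the lower reaction energy from the gas phase to the conductor-like model of toluene.

How often such an estimate holds was counted on some computed cases of the class; for further cases it may hold less often.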